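In the reactant of `Cc1ccc([C@@H:8]2[CH2:7][C:6](=O)[CH2:2]2)cc1>>Cc1ccc([CH:8]=[CH2:2])cc1.O=[C:6]=[CH2:7]`, C8 carries an aryl ring and one hydrogen, and that aryl ring has a methyl group para to C8. The step drawn here, read from left to right, is a [2+2] cycloreversion of a cyclobutanone to a ketene and an alkene. The ring of the reactant has four members, all of them carbon. C6 is the carbonyl carbon, double-bonded to the oxygen, and its ring neighbours are the methylene groups C7 and C2. Both of these methylene groups are also bonded to C8. Two ring bonds break, C7-C8 and C2-C6, and these two bonds share no atom. One product is the alkene `[CH2:2]=[CH:8]c1ccc(C)cc1`, a styrene with a methyl group in the para position, in which C8-C2 rises to a double bond. In this alkene, C8 is the alkene carbon bearing the aryl ring and one hydrogen, and C2 is a methylene end. The other product is the ketene `[CH2:7]=[C:6]=O`, in which C7-C6 rises to a double bond. C6 there has two double bonds, one to C7 and one to the oxygen, and C7 is a methylene end. Only the level of the energy changes: the geometries are those of B3LYP-D3(BJ)/def2-SVP; electronic energies in the gas phase are used throughout; by reaction energy is meant the difference between the separate, relaxed molecules of the two sides. At M06-2X/def2-TZVP this step's reaction energy is 21.9 kcal/mol; at ωB97M-V/def2-TZVP it is 24.6 kcal/mol: a shift of +2.7 kcal/mol. For this class (53 counted steps), the shift has its median at +2.3 kcal/mol; +2.0 kcal/mol to +2.7 kcal/mol holds eight of ten; this step, one of those counted, lies at the upper end of that span. Given a further step of the class, its reaction energy at M06-2X/def2-TZVP plus 2.3 kcal/mol stands for the one at ωB97M-V/def2-TZVP, with a margin of 0.4 kcal/mol, as far as that span reaches from the median; it is the shift's spread that the margin measures: how near either level comes to the true value is another matter. For this step the rule yields 21.9 kcal/mol plus 2.3 kcal/mol, that is 24.2 kcal/mol; the calculation at ωB97M-V/def2-TZVP has 24.6 kcal/mol, 0.4 kcal/mol away, inside the margin.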